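`C=[C:8]([C:9](C)=O)/[C:5](C)=[N:1]/O`

C9-N1 is the bond to make and C9-C8 the bond to break in this step: `C=[C:8]([C:9](C)=O)/[C:5](C)=[N:1]/O>>C=[C:8]=[C:5](C)[N:1](O)[C:9](C)=O`. By its class are meant the steps of two public data sets, computed anew, that share its pattern of bonds formed, broken and changed in order between the same elements.

The reactant, `C=[C:8]([C:9](C)=O)/[C:5](C)=[N:1]/O`, is an oxime. C5 carries a methyl group, a double bond to N1 and a single bond to C8, and N1 carries the hydroxyl group. C8 has three neighbours: C5, the carbon of a terminal methylene group joined to it by a double bond, and C9. C9 is the carbonyl carbon of an acetyl group, with its own methyl group and its oxygen. Read along the main chain, the skeleton runs from the methylene carbon through C8 and C5 to N1, with the acetyl group as a branch on C8. N1 stands two bonds away from C8, by way of C5, and those are the two ends between which C9 changes partner.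

The acetyl group comes through the step intact: C9 keeps its methyl group and its carbonyl oxygen. Every hydrogen stays on its atom, and both species are built from the same atoms, which makes this an isomerisation of one molecule with no second partner. Two further bonds change order. C5-C8 rises to a double bond. C5-N1 drops to a single bond.

The product, `C=[C:8]=[C:5](C)[N:1](O)[C:9](C)=O`, is new in two places. C8 now has double bonds to both the methylene carbon and C5, an allene, and N1 now has three single bonds, to C5, to the hydroxyl oxygen and to C9, the arrangement of a hydroxamic acid.

At the saddle point the reacting atoms C9, N1, C5 and C8 form a ring of four atoms.

On geometries from B3LYP-D3(BJ)/def2-SVP throughout: electronic energies in the gas phase, with barriers from the minimum at the reactant end of the path. Between M06-2X/def2-TZVP and ωB97M-V/def2-TZVP this step's barrier moves by -0.1 kcal/mol: from 57.8 kcal/mol to 57.7 kcal/mol. Among the 282 steps of its class computed alike the median move is -0.1 kcal/mol; between -0.8 kcal/mol and +1.0 kcal/mol lie eight of ten: this step lies inside that span. A small median move, -0.1 kcal/mol: what counts on a next step of this class computed alike is the allowance, 1.1 kcal/mol around the barrier at M06-2X/def2-TZVP with the median added: it held in eight of ten or more of these steps. For this step too the sum came within the allowance: 57.7 kcal/mol, 0.0 kcal/mol from its barrier at ωB97M-V/def2-TZVP; without the median added the miss is 0.1 kcal/mol; this step is itself among the 282 steps counted.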